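All right, let us begin with what sits on the reacting atoms in `C[C:8]#[N+:7][CH2-:1].C[C:5](Oc1ccccc1)=[CH2:2]>>C[C:8]1=[N:7][CH2:1][C@:5](C)(Oc2ccccc2)[CH2:2]1`. C8 carries a methyl group and is triply bonded to N7, which bears the formal positive charge and is joined to C1, a methylene carbon with the formal negative charge. On the other partner, C5 carries a methyl group and a phenoxy group and is doubly bonded to C2, a terminal methylene. The step drawn here, read from left to right, is a 1,3-dipolar cycloaddition of a nitrile ylide to an alkene. Two bonds form, C8-C2 and C1-C5, and C2-C5 drops to a single bond. The product is a five-membered ring with a carbon-nitrogen double bond.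

From these structures one would expect the ylide to react through a high-lying occupied orbital and to pair best with an electron-poor alkene. The forecaster reasoned that the phenoxy group would push electron density into the double bond and raise its unoccupied orbital, so the orbital match should be mediocre. The barrier should then exceed that of an unsubstituted alkene, and the new quaternary centre at C5 should add to it. The forecaster reasoned that a high-energy, charge-separated ylide should release energy on trading its charges for two sigma bonds and a carbon-nitrogen double bond. It judged that the quaternary carbon and the lost conjugation between the oxygen lone pair and the alkene would eat part of that gain.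

Now we need a convention for the numbers. Unless something else is named, an energy here is an electronic energy at ωB97M-V/def2-TZVP on geometries from B3LYP-D3(BJ)/def2-SVP in the gas phase and a barrier is counted from the separated molecules. The calculation gives the saddle point an 11.0 kcal/mol barrier at ωB97M-V/def2-TZVP//B3LYP-D3(BJ)/def2-SVP in the gas phase, in electronic energy, above the separated molecules. The blind forecast of 13.0 kcal/mol for the barrier in electronic energy above the separated molecules at ωB97M-V/def2-TZVP//B3LYP-D3(BJ)/def2-SVP in the gas phase proved 2.0 kcal/mol too high, which counts as a hit.

Next we ask from where the count starts. The separated molecules are one zero, and the complex of the two partners at the reactant end of the path is another. The second zero gives us a 14.2 kcal/mol barrier at ωB97M-V/def2-TZVP//B3LYP-D3(BJ)/def2-SVP in the gas phase, in electronic energy, above the complex of the two partners.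

Turning to the level of theory, level after level on the same structures (the saddle point and the minima on both sides, from B3LYP-D3(BJ)/def2-SVP), the barrier in electronic energy above the separated molecules in the gas phase reads 7.3 kcal/mol at B3LYP-D3(BJ)/def2-SVP, 11.1 kcal/mol at M06-2X/def2-TZVP, 9.9 kcal/mol at ωB97X-D/def2-SVP and 11.0 kcal/mol at ωB97M-V/def2-TZVP. Take the shift against the level of the geometries: from B3LYP-D3(BJ)/def2-SVP to M06-2X/def2-TZVP//B3LYP-D3(BJ)/def2-SVP the barrier, counted from the separated molecules, rises by 3.8 kcal/mol; both barriers are in electronic energy in the gas phase. In the same way, from B3LYP-D3(BJ)/def2-SVP to ωB97X-D/def2-SVP//B3LYP-D3(BJ)/def2-SVP the barrier, counted from the separated molecules, rises by 2.6 kcal/mol; both barriers are in electronic energy in the gas phase.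

Where does the step lead? The path ends with a -70.8 kcal/mol reaction energy at ωB97M-V/def2-TZVP//B3LYP-D3(BJ)/def2-SVP in the gas phase, in electronic energy, between the minima at the two ends of the path. The board also carries a -62.0 kcal/mol reaction energy at B3LYP-D3(BJ)/def2-SVP in the gas phase, in electronic energy, between the minima at the two ends of the path. We add a -74.4 kcal/mol reaction energy at ωB97M-V/def2-TZVP//B3LYP-D3(BJ)/def2-SVP in the gas phase, in electronic energy, between the separate, relaxed molecules of the two sides. The blind forecast of -55.0 kcal/mol for the reaction energy in electronic energy between the separate, relaxed molecules of the two sides at ωB97M-V/def2-TZVP//B3LYP-D3(BJ)/def2-SVP in the gas phase proved 19.4 kcal/mol too high.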